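`c1coc([C:8]2=[CH:3][C@@H:6]([SiH3:4])[CH:7]=[CH:1]2)c1`

A: On the left the silyl group sits on C6 of a five-membered carbon ring, and C3 and C7 are the ring neighbours of C6. A furan ring hangs on C8, which is bonded to C3 and to C1. The ring double bonds are C8-C3 and C7-C1. The step as drawn is `c1coc([C:8]2=[CH:3][C@@H:6]([SiH3:4])[CH:7]=[CH:1]2)c1>>c1coc([C:8]2=[CH:1][C@H:7]([SiH3:4])[CH:6]=[CH:3]2)c1`.

B: What changes between the two sides?

A: Si4-C6 breaks and Si4-C7 forms, which places the silyl group on C7. C6-C3 rises to a double bond, and C1-C8 rises to a double bond. C7-C1 drops to a single bond, and C8-C3 drops to a single bond. The step drawn here, read from left to right, is a [1,5]-sigmatropic shift of a silyl group around a cyclopentadiene ring.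

B: And the furan ring?

A: It stays as drawn on both sides, attached to C8.

B: Where do the structures of the saddle point and the minima come from?

A: The saddle point and the minima on both sides were optimised at B3LYP-D3(BJ)/def2-SVP. Every other level is a single point on those geometries.

B: Two questions are open, then. How high is the barrier at the level of the geometries, and how far does the number differ from level to level?

A: Start with the level of the geometries. What follows is electronic energy at B3LYP-D3(BJ)/def2-SVP in the gas phase wherever nothing else is named, with each barrier counted from the reactant at its lowest located minimum. The calculation finds a barrier in electronic energy above the reactant at its lowest located minimum at B3LYP-D3(BJ)/def2-SVP in the gas phase that comes to 14.9 kcal/mol. Beside it stands a reaction energy in electronic energy between the separate, relaxed molecules of the two sides at B3LYP-D3(BJ)/def2-SVP in the gas phase that comes to 0.0 kcal/mol.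

B: Now the two single points that share a functional. What does the first of them give?

A: It yields a barrier in electronic energy above the reactant at its lowest located minimum at M06-2X/6-31G(d)//B3LYP-D3(BJ)/def2-SVP in the gas phase that comes to 12.7 kcal/mol. Next to that comes a reaction energy in electronic energy between the separate, relaxed molecules of the two sides at M06-2X/6-31G(d)//B3LYP-D3(BJ)/def2-SVP in the gas phase that comes to 0.0 kcal/mol. Set against B3LYP-D3(BJ)/def2-SVP, M06-2X/6-31G(d)//B3LYP-D3(BJ)/def2-SVP lowers the barrier, counted from the reactant at its lowest located minimum, by 2.1 kcal/mol, both in electronic energy in the gas phase.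

B: And with the other basis set?

A: That single point carries a barrier in electronic energy above the reactant at its lowest located minimum at M06-2X/def2-TZVP//B3LYP-D3(BJ)/def2-SVP in the gas phase that comes to 12.3 kcal/mol. With it comes a reaction energy in electronic energy between the separate, relaxed molecules of the two sides at M06-2X/def2-TZVP//B3LYP-D3(BJ)/def2-SVP in the gas phase that comes to 0.0 kcal/mol. Set against B3LYP-D3(BJ)/def2-SVP, M06-2X/def2-TZVP//B3LYP-D3(BJ)/def2-SVP lowers the barrier, counted from the reactant at its lowest located minimum, by 2.5 kcal/mol, both in electronic energy in the gas phase.

B: And the last single point?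

A: The step has a barrier in electronic energy above the reactant at its lowest located minimum at ωB97X-D/6-311+G(d,p)//B3LYP-D3(BJ)/def2-SVP in the gas phase that comes to 15.2 kcal/mol. Beside it stands a reaction energy in electronic energy between the separate, relaxed molecules of the two sides at ωB97X-D/6-311+G(d,p)//B3LYP-D3(BJ)/def2-SVP in the gas phase that comes to 0.0 kcal/mol. Set against B3LYP-D3(BJ)/def2-SVP, ωB97X-D/6-311+G(d,p)//B3LYP-D3(BJ)/def2-SVP moves the barrier, counted from the reactant at its lowest located minimum, by 0.3 kcal/mol, which counts as about the same, both in electronic energy in the gas phase.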